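`C=C/[CH:4]=[CH:1]\[CH:7]=[CH:5]/[CH2:9]N(C)C(C)=O>>C=C[CH2:4]/[CH:1]=[CH:7]\[CH:5]=[CH:9]\N(C)C(C)=O`

`C=C/[CH:4]=[CH:1]\[CH:7]=[CH:5]/[CH2:9]c1ccc(F)cc1>>C=C[CH2:4]/[CH:1]=[CH:7]\[CH:5]=[CH:9]\c1ccc(F)cc1`

The pair shown is made of two reactions of a single class: from left to right as drawn, a [1,5]-sigmatropic hydrogen shift each time.

Both reactions share one carbon skeleton: an open chain of seven carbon atoms with a methylene group at one end and C9 at the other. On the left-hand side of the acetyl(methyl)amino member and of the 4-fluorophenyl member, the chain has three double bonds, alternating with single bonds, and C9 is a saturated carbon that bears H9. On the right-hand side of each, the saturated carbon of the chain is C4, which bears the former H9, and the chain still has three double bonds. H9-C4 forms and H9-C9 breaks. C9-C5 rises to a double bond, C7-C1 rises to a double bond, C5-C7 drops to a single bond and C1-C4 drops to a single bond. The one group that is changed is the substituent on C9: the acetyl(methyl)amino group, bonded through its nitrogen, in the acetyl(methyl)amino member, and the 4-fluorophenyl group, bonded through a ring carbon, in the 4-fluorophenyl member. It therefore stands directly on an atom whose bonds change. On the left-hand side it shares C9 with H9. On the right-hand side it stands on the double-bonded carbon C9, and the former H9 is on C4, at the other end of the five carbon atoms from C4 to C9.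

Only the kind of energy changes; level and medium stay B3LYP-D3(BJ)/def2-SVP and the gas phase; either member's reaction energy is a difference between the reactant and the product, each at its lowest located minimum: right-hand side less left-hand side; which member has the lower, that is the more negative, reaction energy is said only for differences above 1.0 kcal/mol; neither kind of energy has structures of its own: structures and harmonic frequencies are those of B3LYP-D3(BJ)/def2-SVP; the conditions behind a free energy are an ideal gas at 1 atm for each molecule, and 298.15 K.

Taken in electronic energy, the reaction energy is -1.2 kcal/mol in the acetyl(methyl)amino member's case and 0.8 kcal/mol in the 4-fluorophenyl member's: a difference of 2.0 kcal/mol, and the acetyl(methyl)amino member lies lower.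

In free energy the reaction energy of the acetyl(methyl)amino member is -1.4 kcal/mol and that of the 4-fluorophenyl member 0.4 kcal/mol: a difference of 1.8 kcal/mol, and the acetyl(methyl)amino member lies lower.

On paper, the 4-fluorophenyl member's reaction forwards and the acetyl(methyl)amino member's backwards add up to an exchange, whose energy is the 4-fluorophenyl member's reaction energy less the acetyl(methyl)amino member's.

On going from electronic energy to free energy the reaction energy of the acetyl(methyl)amino member shifts by -0.2 kcal/mol, the one of the 4-fluorophenyl member by -0.4 kcal/mol; the difference reads +2.0 kcal/mol in electronic energy and +1.8 kcal/mol in free energy and so changes by 0.2 kcal/mol.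

The count for this class covers 146 pairs built from 105 reactions: 0.4 kcal/mol is the median size of a difference's change, 0.4 kcal/mol that of a reaction energy's shift; in eight pairs out of ten the change is 0.8 kcal/mol or less; ranking is possible in electronic energy for 81 pairs: in free energy the ranking comes out the same in 66, opposite in none, too close to call in 15; that count includes this pair.

For a pair of the class that was not counted, the difference in electronic energy is kept as the estimate in free energy, with 0.8 kcal/mol either way covering eight cases out of ten; of the 81 ranked pairs the ranking survives in 66; for a single reaction energy the median shift, 0.4 kcal/mol, is not above the 0.4 kcal/mol by which a difference changes; the accuracy of the harmonic treatment is not what these counts test.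

In this pair the difference changes by 0.2 kcal/mol, within the rule's 0.8 kcal/mol; the acetyl(methyl)amino member stays the lower member, in electronic energy and in free energy.

How often such an estimate holds was counted on some computed cases of the class; for further cases it may hold less often.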